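`C[C@@:5](N)([CH2:4]O)[CH2:1][O:2]N`

Four atoms, C1, O2, C5 and C4, make up the ring in which the bonds change at the saddle point of this step: `C[C@@:5](N)([CH2:4]O)[CH2:1][O:2]N>>C[C@:5](N)([O:2]N)[CH2:1][CH2:4]O`. In this step, as in every member of its class, a carbon-carbon bond forms, a carbon-oxygen bond forms, a carbon-carbon bond breaks and a carbon-oxygen bond breaks; the members are steps that start from one molecule, all from two public data sets and recomputed here. The class takes in which changing bonds share an atom and leaves out all else in a structure; in size the members go up to 10 non-hydrogen atoms. The reactant, `C[C@@:5](N)([CH2:4]O)[CH2:1][O:2]N`, is an open-chain molecule built round C5, a carbon that bears a methyl group, an amino group and the two methylene carbons C1 and C4. C4 carries a hydroxyl group. C1 carries O2, and O2 in turn carries a second amino group through a nitrogen-oxygen bond. Three of the four reacting atoms are carbons and O2 is the fourth; C5 bears no hydrogen, while C1 and C4 bear two each. The hydroxymethyl unit and the aminooxy unit exchange their carbons. C5-C4 breaks and C1-C4 forms, taking C4 with its hydroxyl group from C5 onto C1. C1-O2 breaks and C5-O2 forms, taking O2 with its amino group from C1 onto C5. In the product, `C[C@@:5](N)([CH2:1][CH2:4]O)[O:2]N`, C1 links C5 to C4 in a new hydroxyethyl chain, and C5 now bears an oxygen, O2, beside the nitrogen of its amino group. One level throughout, B3LYP-D3(BJ)/def2-SVP, geometries and harmonic frequencies included; 298.15 K, an ideal gas at 1 atm; in this class one molecule passes through the saddle point; each barrier is taken from the minimum at the reactant end of the path. From electronic to Gibbs free energy a barrier adds three changes: zero-point energy, thermal enthalpy, and entropy times minus the temperature. This step's barrier: 80.0 kcal/mol in electronic energy, 75.6 kcal/mol in free energy; the correction is -4.4 kcal/mol. The entropy term alone comes to -0.8 kcal/mol: a single molecule keeps its translation and nearly all its rotation on the way to the saddle point. 92 of this class's steps give a median correction of -4.9 kcal/mol; their middle four fifths span -6.5 kcal/mol to -2.4 kcal/mol; the step told here lies inside that range. A margin of 2.5 kcal/mol around the electronic barrier less 4.9 kcal/mol took in at least four in five of these steps: keep it for a further step. Here: 80.0 kcal/mol less 4.9 kcal/mol leaves 75.1 kcal/mol, against 75.6 kcal/mol computed: 0.5 kcal/mol apart, inside the margin.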